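The forecaster's first thought on seeing the structures would go to the row of three nitrogens and to which of its ends should meet which carbon of the triple bond. The step as drawn is `C/[N:7]=[N+:2](\C)[N-:9]c1ccccc1.CS[C:6]#[CH:4]>>CS[C:6]1=[CH:4][N:7](C)[N:2](C)[N:9]1c1ccccc1`. As drawn, from left to right, this step is a 1,3-dipolar cycloaddition of an azimine to an alkyne. Partner A is `C/[N:7]=[N+:2](\C)[N-:9]c1ccccc1`, which bears N2, N7 and N9, and partner B is `[CH:4]#[C:6]SC`, which bears C4 and C6. N7 carries a methyl group, N2 carries a methyl group and the formal positive charge, and N9 carries the phenyl group and the formal negative charge. C6 carries the methylthio group and C4 carries the hydrogen. Two bonds form, N7-C4 and N9-C6. The product holds a ring of five atoms.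

What would the groups do to those two bonds? The forecaster reasoned that the sulfur group should push electron density through the triple bond toward C4. That should leave C6 as the electrophilic carbon. N9 was thought to remain the most nucleophilic atom of the dipole. The forecaster reasoned that N9 should meet C6 and that N7 should pair with C4. The saddle point should then have N9-C6 as the shorter forming bond and N7-C4 as the longer one. How high would the climb be? The forecaster reasoned that a dipole of high energy with a small frontier gap should hold the barrier down. The forecaster reasoned that closing a linear alkyne into a ring should keep some barrier in place. The forecaster judged that a strongly exothermic step should have an early transition state and that both forming bonds should still be long.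

Each of those claims needs its own number, and the geometry comes before the energy. Is there one saddle point between the two sides at all? The calculation locates a saddle point with a single imaginary frequency of 383i cm-1, and along the path the bonds change in one stage. What separates N7 from C4 there? The optimised structure has an N7-C4 distance of 1.95 Å at the transition state. The forecast of 2.35 Å for N7-C4 came out 0.40 Å too long. The second forming bond needs the same check. The saddle point carries an N9-C6 distance of 2.49 Å. The forecast of 2.15 Å for N9-C6 came out 0.34 Å too short. How much distance remains to the ring? The path ends with an N7-C4 distance of 1.41 Å at the product end of the path and an N9-C6 distance of 1.43 Å.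

A second measure needs a definition of its own. The charges are IAO charges and the bond orders are of Wiberg's kind, in the IAO basis, at B3LYP-D3(BJ)/def2-SVP. The forming bonds stand at an N7-C4 bond order of 0.42 at the transition state and an N9-C6 bond order of 0.22. Measured against the whole path, N7-C4 stands at 39% of its change in bond order, and N9-C6 stands at 21% of its change in bond order. The two forming bonds have made 30% of their change in bond order on average. The blind forecast that the transition state would be early holds: the saddle point is early.

Does charge pass between the partners on the way there? Partner A has given up 0.09 e of charge at the transition state, and partner B has taken up 0.09 e of charge at the transition state. What moves in the imaginary mode? N7-C4 makes up 82% of the stretching of the two forming bonds in the imaginary mode, and N9-C6 makes up 18% of the stretching of the two forming bonds in the imaginary mode.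

That leaves the energy. Energies are given in electronic energy with zero-point energy at B3LYP-D3(BJ)/def2-TZVP//B3LYP-D3(BJ)/def2-SVP in the gas phase, unless something else is named, and a barrier is counted from the separated molecules. Between the two sides of the step lies a -52.4 kcal/mol reaction energy in electronic energy with zero-point energy between the separate, relaxed molecules of the two sides at B3LYP-D3(BJ)/def2-TZVP//B3LYP-D3(BJ)/def2-SVP in the gas phase. What does it cost to bring the partners into the shape of the saddle point? The electronic distortion energy of partner A at B3LYP-D3(BJ)/def2-SVP in the gas phase, 6.4 kcal/mol, is smaller than that of partner B, 11.5 kcal/mol. Against that cost stands an electronic interaction energy of -12.3 kcal/mol between the two distorted partners at the transition state at B3LYP-D3(BJ)/def2-SVP in the gas phase. And how high is the climb itself? The barrier in electronic energy with zero-point energy above the separated molecules in the gas phase, always with the saddle point and the minima on both sides as optimised at B3LYP-D3(BJ)/def2-SVP, comes to 6.7 kcal/mol at B3LYP-D3(BJ)/def2-SVP, 10.9 kcal/mol at M06-2X/6-311+G(d,p), 9.6 kcal/mol at PBE0-D3(BJ)/def2-TZVP, 9.8 kcal/mol at ωB97X-D/def2-SVP and 11.2 kcal/mol at B3LYP-D3(BJ)/def2-TZVP. The blind forecast of 15.0 kcal/mol for the barrier in electronic energy with zero-point energy above the separated molecules at B3LYP-D3(BJ)/def2-TZVP//B3LYP-D3(BJ)/def2-SVP in the gas phase came out 3.8 kcal/mol too high.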